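Which ring of atoms holds the bonds that change in `C[C:5](=[O:8])[O:7][C@@H:6](c1ccoc1)[CH3:1]>>C[C:5]([OH:8])=[O:7].c1cc([CH:6]=[CH2:1])co1`?

As drawn, from left to right, this step is an ester pyrolysis (syn elimination of an acid from a carboxylic or carbonic ester).

At the transition state the reacting atoms form a ring of six: H1, C1, C6, O7, C5 and O8.

What stands on the two sides? On the left is one molecule, the acetate ester `C[C:5](=[O:8])[O:7][C@H:6]([CH3:1])c1ccoc1`. In it C5 is the carbonyl carbon, O8 is the carbonyl oxygen, and O7 is the ester oxygen that links C5 to C6. On the right are two molecules, acetic acid `CC(=O)O` and the vinylfuran `C=Cc1ccoc1`.

Which bonds are new and which are gone? H1-O8 forms, and O8 becomes the hydroxyl oxygen of the acid. H1-C1 breaks. C6-O7 breaks. C1-C6 rises to a double bond, which is the vinyl group of the product. O7-C5 rises to a double bond, and O7 becomes the carbonyl oxygen of the acid. C5-O8 drops to a single bond.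

What else stands at the reacting atoms? C1 is a methyl carbon, and H1 is one of its three hydrogens. C6 bears the furan ring, attached through a ring carbon that has no bond to the ring oxygen. C6 is a stereocentre in the ester, and in the vinylfuran that stereocentre is gone. C5 carries a methyl group.

Both reaction energies are taken between the separate, relaxed molecules of the two sides, the reactant side's energy being taken off the product side's; in this class one molecule becomes two; geometries, harmonic frequencies and energies are all computed at B3LYP-D3(BJ)/def2-SVP in the gas phase.

A correction of -2.5 kcal/mol leads from this step's reaction energy of 18.8 kcal/mol in electronic energy to 16.3 kcal/mol with zero-point energy.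

The correction is a change in zero-point energy, the energy that every vibration keeps even at absolute zero: two molecules made from one have fewer vibrations together than the one had.

Over 8,144 computed steps of every class in which one molecule becomes two (up to 24 non-hydrogen atoms), -3.8 kcal/mol is the median correction, and from -5.0 kcal/mol to -2.4 kcal/mol lie four in five; without a class to go by, the estimate is the electronic reaction energy less 3.8 kcal/mol, give or take 1.4 kcal/mol.

Within the class, over 226 counted steps, the correction has its median at -3.0 kcal/mol; -3.5 kcal/mol to -2.4 kcal/mol holds four of five; this step's own correction lies inside that range.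

Knowing the class sharpens the estimate: take 3.0 kcal/mol off the electronic reaction energy of a further step to reach the one with zero-point energy, margin 0.6 kcal/mol, as far as that range reaches from the median; both margins are on the correction between the two kinds of energy, neither on the level's own error.

Here the rule by the count of molecules yields 15.0 kcal/mol and the calculation 16.3 kcal/mol: a gap of 1.3 kcal/mol, inside that rule's margin of 1.4 kcal/mol.

Worked with the class's median, 18.8 kcal/mol less 3.0 kcal/mol comes to 15.8 kcal/mol, 0.5 kcal/mol from the computed 16.3 kcal/mol, inside the class's margin of 0.6 kcal/mol; of the two the class's rule lands nearer.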